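What does the drawing itself show? The step to start from is `CCC(=O)[C:1]1=[C:6](C#N)[C:5](=[O:9])[C:8](=[O:4])[O:10]1>>CCC(=O)[C:1]([C:6](C#N)=[C:5]=[O:9])=[O:10].[C-:8]#[O+:4]`. The reactant holds a five-membered ring. C8 bears O4 as a carbonyl group and sits between O10 and C5. C5 bears O9 as another carbonyl group. C6 carries the cyano group, C1 carries the propanoyl group, and these two atoms share the ring double bond. As drawn, from left to right, this step is a loss of carbon monoxide from a furan-2,3-dione to an alpha-oxoketene. What must change? O10-C8 breaks and C8-C5 breaks, and C8 leaves with O4 as carbon monoxide. O10-C1 rises to a double bond, C5-C6 rises to a double bond, C8-O4 rises to a triple bond, and C6-C1 drops to a single bond.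

What would one expect from these structures alone? The forecaster reasoned that the activation would have to pay for breaking two bonds of a conjugated ring in one step with no radical or ionic intermediate. It reasoned that the stabilizing groups at the C6 end of the forming ketene would reduce that cost. The forecaster thought that the strong triple bond of carbon monoxide and the loss of the ring would offset the two broken bonds. It reasoned that two fragments would have less total bonding and that the electronic energy change should be uphill.

Any number needs its terms, and here the level is ωB97M-V/def2-TZVP//B3LYP-D3(BJ)/def2-SVP in the gas phase, the energies are given in electronic energy and a barrier is counted from the reactant at its lowest located minimum, unless something else is named. How high is the saddle point in those terms? The calculation gives a barrier of 26.2 kcal/mol above the reactant at its lowest located minimum, in electronic energy at ωB97M-V/def2-TZVP//B3LYP-D3(BJ)/def2-SVP in the gas phase. The blind forecast of 32.0 kcal/mol for the barrier in electronic energy above the reactant at its lowest located minimum at ωB97M-V/def2-TZVP//B3LYP-D3(BJ)/def2-SVP in the gas phase came out 5.8 kcal/mol too high.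

What happens once the molecule vibrates? The zero-point correction brings a barrier of 23.5 kcal/mol above the reactant at its lowest located minimum, in electronic energy with zero-point energy at ωB97M-V/def2-TZVP//B3LYP-D3(BJ)/def2-SVP in the gas phase. Thermal terms give a barrier of 24.2 kcal/mol above the reactant at its lowest located minimum, in enthalpy at ωB97M-V/def2-TZVP//B3LYP-D3(BJ)/def2-SVP in the gas phase. The harmonic free energy comes to a barrier of 21.6 kcal/mol above the reactant at its lowest located minimum, in free energy (harmonic, 1 atm) at ωB97M-V/def2-TZVP//B3LYP-D3(BJ)/def2-SVP in the gas phase. The treatment of low modes after Grimme places each vibration's entropy between that of a harmonic oscillator and that of a free rotor, closer to the rotor the softer the vibration, while zero-point energy and enthalpy stay harmonic. That treatment yields a barrier of 22.4 kcal/mol above the reactant at its lowest located minimum, in free energy (low modes after Grimme, 1 atm) at ωB97M-V/def2-TZVP//B3LYP-D3(BJ)/def2-SVP in the gas phase. What of the standard state? The low-mode treatment gives a barrier of 22.4 kcal/mol above the reactant at its lowest located minimum, in free energy (low modes after Grimme, 1 M) at ωB97M-V/def2-TZVP//B3LYP-D3(BJ)/def2-SVP in the gas phase.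

How much hangs on the choice of functional and basis set? With the saddle point and the minima on both sides kept as optimised at B3LYP-D3(BJ)/def2-SVP, the barrier in electronic energy above the reactant at its lowest located minimum in the gas phase comes to 27.5 kcal/mol at B3LYP-D3(BJ)/def2-SVP, 24.0 kcal/mol at B3LYP-D3(BJ)/def2-TZVP, 25.5 kcal/mol at M06-2X/6-311+G(d,p), 28.5 kcal/mol at M06-2X/6-31G(d) and 26.2 kcal/mol at ωB97M-V/def2-TZVP.

Does a continuum around the molecule matter? Going from the gas phase to the SMD (solvation model based on density) continuum model of acetonitrile at B3LYP-D3(BJ)/def2-SVP, in electronic energy, raises the barrier, counted from the reactant at its lowest located minimum, by 3.4 kcal/mol. For the other solvent, going from the gas phase to the SMD (solvation model based on density) continuum model of toluene at B3LYP-D3(BJ)/def2-SVP, in electronic energy, raises the barrier, counted from the reactant at its lowest located minimum, by 2.2 kcal/mol.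

Where does the step lead? The path ends on a 10.5 kcal/mol reaction energy between the minima at the two ends of the path, in electronic energy at ωB97M-V/def2-TZVP//B3LYP-D3(BJ)/def2-SVP in the gas phase. The two products apart have a 6.5 kcal/mol reaction energy between the separate, relaxed molecules of the two sides, in electronic energy at ωB97M-V/def2-TZVP//B3LYP-D3(BJ)/def2-SVP in the gas phase. The blind forecast of 9.0 kcal/mol for the reaction energy in electronic energy between the separate, relaxed molecules of the two sides at ωB97M-V/def2-TZVP//B3LYP-D3(BJ)/def2-SVP in the gas phase came out 2.5 kcal/mol too high.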